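Note to self, reading the groups at the reacting atoms as drawn in `CC(C)(C)O[C:9]1=[CH:2][CH2:3][S:7](=O)(=O)[C@@H:4]1C`: C9 carries a tert-butoxy group, C4 carries a methyl group and one hydrogen, S7 carries two oxo groups, and C3 is a methylene. The whole step, labelled: `CC(C)(C)O[C:9]1=[CH:2][CH2:3][S:7](=O)(=O)[C@@H:4]1C>>CC(C)(C)O/[C:9](=[CH:4]/C)[CH:2]=[CH2:3].O=[S:7]=O`. As drawn, from left to right, this step is a cheletropic loss of sulfur dioxide from a 3-sulfolene to a diene. The left side is one molecule, a five-membered ring of one sulfur and four carbons with one carbon-carbon double bond. That double bond lies between C9 and C2, and S7 is the ring atom bonded to both C3 and C4. C4 is a stereocentre, drawn with a defined configuration. The right side is two molecules: the open-chain diene `[CH2:3]=[CH:2]/[C:9](=[CH:4]\C)OC(C)(C)C` and sulfur dioxide, `O=[S:7]=O`, which holds S7 and both its oxygens. C4-S7 breaks and C3-S7 breaks; those are the two bonds that are gone, and the product side has no bond between atoms that were unbonded on the left. C4-C9 rises to a double bond. C2-C3 rises to a double bond. C9-C2 drops to a single bond. The diene chain reads C3, C2, C9, C4, with C3 as its methylene end. C4 is an alkene carbon in the diene and no longer a stereocentre. The C4-C9 double bond is drawn with the methyl group on C4 trans to the tert-butoxy group on C9. In this class one molecule becomes two; both reaction energies are differences between the separate, relaxed molecules of the two sides, product side less reactant side; the level is B3LYP-D3(BJ)/def2-SVP in the gas phase, for geometries and harmonic frequencies too; 298.15 K, every species an ideal gas at 1 atm. This step's reaction energy: 11.8 kcal/mol in electronic energy, -5.0 kcal/mol in free energy; the correction is -16.8 kcal/mol. One molecule ends as two, so vibration has turned into free motion: the entropy term alone comes to -14.1 kcal/mol; beside the entropy term stands -2.7 kcal/mol of zero-point energy and thermal enthalpy. Leaving the class aside and counting all 8,144 computed steps in which one molecule becomes two, none larger than 24 non-hydrogen atoms, the corrections centre on a median of -15.1 kcal/mol, with four in five between -17.1 kcal/mol and -13.3 kcal/mol; for a similar step of a class not counted here: take 15.1 kcal/mol off its electronic reaction energy; margin 2.0 kcal/mol. The margin is too narrow for some kinds of splitting, though, which take off about 18 kcal/mol. For the 493 steps counted in this class alone the correction has a median of -16.5 kcal/mol and spans -17.4 kcal/mol to -15.9 kcal/mol in four cases of five; this step lies inside that range. For a further step of the class: take 16.5 kcal/mol off its electronic reaction energy to obtain the one in free energy; margin 0.9 kcal/mol, as far as that range reaches from the median; what the margin covers is the correction's spread, not the error of a reaction energy. On this step the coarser rule gives -3.3 kcal/mol against -5.0 kcal/mol computed: 1.7 kcal/mol apart, inside the coarser rule's margin of 2.0 kcal/mol. With the class's median instead, 11.8 kcal/mol less 16.5 kcal/mol makes -4.7 kcal/mol, 0.3 kcal/mol away from the computed -5.0 kcal/mol, inside the class's margin of 0.9 kcal/mol; on this step the class's rule is the closer of the two. B3LYP-D3(BJ)/def2-SVP puts this step's electronic reaction energy too low: on the same geometries ωB97M-V/def2-TZVP gives +20.8 kcal/mol. In free energy that makes +4.0 kcal/mol, which is uphill, not downhill.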